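Notes to self, one step: `S(c1nc2c(ncnc2n1CCC[C:1]#[CH:3])N)c1cccc(c1)OC.c1c(OC)ccc(c1)[N:7]=[N+:4]=[N-:6]>>[cH:3]1[n:7]([n:4][n:6][c:1]1CCCn1c2ncnc(c2nc1Sc1cc(OC)ccc1)N)-c1ccc(OC)cc1`.

First thought: the forecaster reasoned that the three-carbon tether should insulate the alkyne from the ring system, so the alkyne should behave like a simple alkyl acetylene. The forecaster was given the drawings, the bonds that change, the method and the questions, but no number.

The drawing shows a cycloaddition of an azide to a terminal alkyne that gives the 1,4-triazole.

Reading the drawing: C3 carries the hydrogen and C1 carries the chain. N7 carries the anisyl ring, N4 is the central azide nitrogen and N6 the terminal one. C3-N7 and C1-N6 are the two bonds that form.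

Barrier first. The forecaster expected the main cost to lie in bending the azide and the alkyne out of linearity. It reasoned that the para-methoxy group should do little for so non-polar an alkyne. The forecaster assumed that the anisyl ring would lie stacked against the heteroaromatic or thioaryl rings in the reactant pair. It reasoned that part of this contact might be lost at the transition state, and that this should add to the barrier.

Then the geometry. The forecaster expected the two forming bonds to be close in length. It thought the alkyl chain should hinder approach at C1, while the open C3 should let C3-N7 run somewhat ahead. It reasoned that the aryl group on N7 should partly offset this, so the difference should stay small. The forecaster expected C3-N7 to be the shorter of the two.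

Now the computed side.

The source of both geometries and energies is a neural network potential, OrbMol v2. The potential was fitted to ωB97M-V/def2-TZVPD. Energies and geometries both include a correction from a small network trained on related steps at the potential's target DFT level.

Barriers count from the partners' complex, as gas-phase electronic energy.

For this step the calculation lands on a 26.5 kcal/mol barrier. The blind forecast of 23.0 kcal/mol for the barrier was 3.5 kcal/mol too low. Only one starting arrangement and conformer of the partners was followed.

Over the whole step, the calculation gives a -66.6 kcal/mol reaction energy between the two end minima.

Next, the bonds themselves. GFN2-xTB gave the Wiberg bond orders and the charges. The two new contacts show a C3-N7 bond order of 0.25 in the transition structure and a C1-N6 bond order of 0.26. The alkyne and azide bonds in the same structure show a C3-C1 bond order of 2.58 and an N4-N6 bond order of 2.08.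

Lengths, for reference in the new ring: the product has a C3-N7 length of 1.35 Å at the path's end and C1-N6 measuring 1.36 Å in the path's last minimum.

Turning to the saddle point, the computed structure shows C3-N7 of length 2.12 Å in the transition state. The forecast of 2.14 Å for C3-N7 came out 0.02 Å too long. The other new bond there has C1-N6 of length 2.17 Å in the transition state. The forecast of 2.20 Å for C1-N6 came out 0.03 Å too long.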